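You ask: how high is the barrier of this step, and which of the many numbers should I quote?

Start with what the drawing shows: `CC[B:2](CC)[CH2:9][C:8](c1ccoc1)=[O:4]>>CC[B:2](CC)[O:4][C:8](c1ccoc1)=[CH2:9]`. On the left, B2 carries two ethyl groups and sits on C9, a methylene carbon. C9 is joined to the carbonyl carbon C8, which carries the furan ring and is double-bonded to O4. Across the arrow, B2-O4 forms and B2-C9 breaks, C9-C8 rises to a double bond and C8-O4 drops to a single bond.

The step drawn here, read from left to right, is a 1,3-shift of boron from carbon to oxygen in an alpha-boryl ketone.

Before any calculation, what would the structures suggest? The forecaster reasoned that a boron-oxygen bond was much stronger than a boron-carbon bond and that this gain should dominate a downhill step. The forecaster expected the furan ring to add stabilisation by conjugating with the new carbon-carbon double bond. For the climb, the forecaster pictured a cyclic transition state holding B2, C9, C8 and O4. The forecaster thought the oxygen lone pair could coordinate to boron early. The forecaster expected the furan ring to help at C8 as well.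

Now to the numbers, where one convention has to come first: unless something else is named, barriers are counted from the reactant at its lowest located minimum and given in electronic energy, in the gas phase, at ωB97M-V/def2-TZVP//B3LYP-D3(BJ)/def2-SVP. On that footing the saddle point stands at a barrier of 7.6 kcal/mol above the reactant at its lowest located minimum, in electronic energy at ωB97M-V/def2-TZVP//B3LYP-D3(BJ)/def2-SVP in the gas phase.

The blind forecast of 14.0 kcal/mol for the barrier in electronic energy above the reactant at its lowest located minimum at ωB97M-V/def2-TZVP//B3LYP-D3(BJ)/def2-SVP in the gas phase came out 6.4 kcal/mol too high.

This same saddle point can be quoted in several ways, all correct, so let us take the kinds of energy in turn. Zero-point energy is the vibrational energy that a molecule keeps even in its lowest vibrational state. Once that term is included, the climb comes to a barrier of 7.7 kcal/mol above the reactant at its lowest located minimum, in electronic energy with zero-point energy at ωB97M-V/def2-TZVP//B3LYP-D3(BJ)/def2-SVP in the gas phase. Next comes a barrier of 7.0 kcal/mol above the reactant at its lowest located minimum, in enthalpy at ωB97M-V/def2-TZVP//B3LYP-D3(BJ)/def2-SVP in the gas phase. The harmonic treatment then gives a barrier of 9.8 kcal/mol above the reactant at its lowest located minimum, in free energy (harmonic, 1 atm) at ωB97M-V/def2-TZVP//B3LYP-D3(BJ)/def2-SVP in the gas phase. With the low modes handled differently, the saddle point has a barrier of 8.8 kcal/mol above the reactant at its lowest located minimum, in free energy (low modes after Grimme, 1 atm) at ωB97M-V/def2-TZVP//B3LYP-D3(BJ)/def2-SVP in the gas phase. Turning to the other standard state, the harmonic route has a barrier of 9.8 kcal/mol above the reactant at its lowest located minimum, in free energy (harmonic, 1 M) at ωB97M-V/def2-TZVP//B3LYP-D3(BJ)/def2-SVP in the gas phase. The route after Grimme has a barrier of 8.8 kcal/mol above the reactant at its lowest located minimum, in free energy (low modes after Grimme, 1 M) at ωB97M-V/def2-TZVP//B3LYP-D3(BJ)/def2-SVP in the gas phase.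

Now hold the structures still and change the method. Level after level on the same structures (the saddle point and the minima on both sides, from B3LYP-D3(BJ)/def2-SVP), the barrier in electronic energy above the reactant at its lowest located minimum in the gas phase reads 8.2 kcal/mol at B3LYP-D3(BJ)/def2-SVP, 6.1 kcal/mol at PBE0-D3(BJ)/def2-SVP, 9.0 kcal/mol at ωB97X-D/def2-SVP and 7.6 kcal/mol at ωB97M-V/def2-TZVP. Measured against the level of the geometry, going from B3LYP-D3(BJ)/def2-SVP to PBE0-D3(BJ)/def2-SVP//B3LYP-D3(BJ)/def2-SVP, in electronic energy in the gas phase, lowers the barrier, counted from the reactant at its lowest located minimum, by 2.1 kcal/mol. On the same footing, going from B3LYP-D3(BJ)/def2-SVP to ωB97X-D/def2-SVP//B3LYP-D3(BJ)/def2-SVP, in electronic energy in the gas phase, moves the barrier, counted from the reactant at its lowest located minimum, by 0.8 kcal/mol: the two values count as about the same.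

Solvent comes in last. At B3LYP-D3(BJ)/def2-SVP, in electronic energy, a conductor-like polarizable continuum model of acetonitrile in place of the gas phase raises the barrier, counted from the reactant at its lowest located minimum, by 1.8 kcal/mol. At B3LYP-D3(BJ)/def2-SVP, in electronic energy, the SMD (solvation model based on density) continuum model of acetonitrile in place of the gas phase raises the barrier, counted from the reactant at its lowest located minimum, by 1.6 kcal/mol. Turning to the second solvent, at B3LYP-D3(BJ)/def2-SVP, in electronic energy, a conductor-like polarizable continuum model of toluene in place of the gas phase moves the barrier, counted from the reactant at its lowest located minimum, by 1.0 kcal/mol: the two values count as about the same. At B3LYP-D3(BJ)/def2-SVP, in electronic energy, the SMD (solvation model based on density) continuum model of toluene in place of the gas phase moves the barrier, counted from the reactant at its lowest located minimum, by 0.9 kcal/mol: the two values count as about the same.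

That leaves the question of where the step leads. The step ends with a reaction energy that comes to -16.4 kcal/mol between the minima at the two ends of the path, in electronic energy at ωB97M-V/def2-TZVP//B3LYP-D3(BJ)/def2-SVP in the gas phase. The calculation also has a reaction energy that comes to -17.6 kcal/mol between the minima at the two ends of the path, in electronic energy at B3LYP-D3(BJ)/def2-SVP in the gas phase. It further records a reaction energy that comes to -15.8 kcal/mol between the reactant and the product, each at its lowest located minimum, in electronic energy at ωB97M-V/def2-TZVP//B3LYP-D3(BJ)/def2-SVP in the gas phase. The blind forecast of -19.0 kcal/mol for the reaction energy in electronic energy between the reactant and the product, each at its lowest located minimum at ωB97M-V/def2-TZVP//B3LYP-D3(BJ)/def2-SVP in the gas phase came out 3.2 kcal/mol too low.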